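`CN(C)C(=O)[C@@:5](C)([CH3:2])[O:9][CH:3]=[O:1]`

Start with the groups around the reacting atoms. C5 carries four groups and no hydrogen: a dimethylamide group, joined through its carbonyl carbon; a plain methyl group; a second methyl group, whose carbon is C2; and the oxygen O9 of a formate ester. H2 is one of the three hydrogens on C2. O9 links C5 to the formyl carbon C3, and C3 bears its own hydrogen and the carbonyl oxygen O1. The reaction as drawn is `CN(C)C(=O)[C@@:5](C)([CH3:2])[O:9][CH:3]=[O:1]>>CN(C)C(=O)[C:5](C)=[CH2:2].[O:9]=[CH:3][OH:1]`. As drawn, from left to right, this step is an ester pyrolysis (syn elimination of an acid from a carboxylic or carbonic ester).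

The reactant, `CN(C)C(=O)[C:5](C)([CH3:2])[O:9][CH:3]=[O:1]`, is the formate ester of a tertiary alcohol, and the alcohol carbon C5 stands directly next to the amide carbonyl. This one open-chain molecule comes apart into two, `[CH2:2]=[C:5](C)C(=O)N(C)C` and `[O:9]=[CH:3][OH:1]`. H2 passes from C2 to the carbonyl oxygen: H2-C2 breaks and H2-O1 forms. C5-O9 breaks, and this parts the formate unit from the carbon skeleton. C2-C5 rises to a double bond. Inside the formate unit, O9-C3 rises to a double bond and C3-O1 drops to a single bond. At the saddle point the reacting atoms form a ring of six atoms: C2, H2, O1, C3, O9 and C5. No bond of the dimethylamide group changes.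

The new alkene has C5 bearing the dimethylamide group, the remaining methyl group and a double bond to the methylene end C2. The other product is formic acid, with the former H2 now on O1 and O9 now the carbonyl oxygen on C3.

Counted from the reactant at its lowest located minimum: electronic energies, gas phase, geometries from B3LYP-D3(BJ)/def2-SVP throughout. The barrier of this step: 40.8 kcal/mol at B3LYP-D3(BJ)/def2-SVP; 46.3 kcal/mol at ωB97M-V/def2-TZVP; the move, +5.5 kcal/mol. That move has a median of +4.6 kcal/mol in its class (95 steps computed alike) and runs from +3.4 kcal/mol to +6.2 kcal/mol in eight of ten: this step lies inside that span. In eight of ten or more of these steps the class's median, added to the barrier at B3LYP-D3(BJ)/def2-SVP, gave the barrier at ωB97M-V/def2-TZVP to within 1.6 kcal/mol: on a next step of the class computed alike allow for that much. For this step too the sum came within the allowance: 45.4 kcal/mol, 0.9 kcal/mol from its barrier at ωB97M-V/def2-TZVP; taken as it is, the barrier at B3LYP-D3(BJ)/def2-SVP misses that at ωB97M-V/def2-TZVP by 5.5 kcal/mol; this step is one of the 95 steps counted.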